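`C/[CH:4]=[CH:7]/[CH:9]=[CH2:1].C/[CH:5]=[CH:6]/C=O`

The two cases share one diene, `[CH2:1]=[CH:9]/[CH:7]=[CH:4]/C`, with a methyl group on C4 and a methylene end at C1. The dienophile carries a methyl group on C5 in both cases and one further group on C6: a formyl group in `C/[CH:5]=[CH:6]/C=O` and a nitro group in `C/[CH:5]=[CH:6]/[N+](=O)[O-]`. Two bonds form, C1-C5 and C4-C6, and the reacting atoms form a ring of six atoms at the transition state. That transition state is endo in both members, and in the formyl member it is also s-cis. The one change stands directly on C6, an atom that gains a bond. The diene and both methyl groups are common to the pair.

From the structures alone, the forecaster reasoned that the methyl groups would cancel in the comparison. It reasoned that the nitro group would be the stronger acceptor and would polarize the carbon-carbon double bond more than the formyl group. That should pull the empty orbital of the dienophile down further and narrow the frontier gap with the diene. The forecaster judged that the size of the nitro group would take back part of this advantage and would leave the rest. The forecaster concluded that the nitro member would have the lower barrier and put a figure on the gap.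

What follows is electronic energy at ωB97M-V/def2-TZVP on geometries from B3LYP-D3(BJ)/def2-SVP in the gas phase wherever nothing else is named, with each barrier counted from the separated molecules. The blind forecast that the nitro member would have the lower barrier holds: the barrier in electronic energy above the separated molecules at ωB97M-V/def2-TZVP//B3LYP-D3(BJ)/def2-SVP in the gas phase for the formyl member, 18.6 kcal/mol, is higher than that for the nitro member, 16.8 kcal/mol. As to the size of the gap, the blind forecast of 2.0 kcal/mol for the gap by which the nitro member would lie below the other, both barriers taken in electronic energy above the separated molecules at ωB97M-V/def2-TZVP//B3LYP-D3(BJ)/def2-SVP in the gas phase, came out 0.2 kcal/mol too large, which counts as a hit. Going from one member to the other, the barrier in electronic energy above the separated molecules at ωB97M-V/def2-TZVP//B3LYP-D3(BJ)/def2-SVP in the gas phase of the formyl member lies 1.8 kcal/mol above that of the nitro member.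

The two transition states come next. The varied group stands on C6. The bond closing on that atom is C4-C6, and the bond closing at the methyl-bearing carbon of the dienophile is C1-C5. Charges are IAO charges and bond orders are Wiberg bond orders in the IAO basis, at B3LYP-D3(BJ)/def2-SVP. Of these two bonds, at the transition state of the formyl member, C4-C6 is less advanced than C1-C5, and at the transition state of the nitro member, C1-C5 is further along than C4-C6. The transition state is early in both members. Set side by side, the two members are about the same in the share of its change in bond order that C1-C5 has made, the share of its change in bond order that C4-C6 has made, the charge on C1, the charge on C4 and the charge on C5, all at the transition state. At C6 itself, the atom that carries the varied group, the charge on C6 at the transition state of the formyl member, -0.21 e, is more negative than that at the transition state of the nitro member, -0.13 e.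

Both products, `C[C@@H:4]1[CH:7]=[CH:9][CH2:1][C@@H:5](C)[C@@H:6]1C=O` and `C[C@H:4]1[CH:7]=[CH:9][CH2:1][C@H:5](C)[C@H:6]1[N+](=O)[O-]`, hold a ring of six atoms. In each, C9-C7 rises to a double bond, while C1-C9, C7-C4 and C5-C6 each drop to a single bond. For the step as a whole, the reaction energy in electronic energy between the separate, relaxed molecules of the two sides at ωB97M-V/def2-TZVP//B3LYP-D3(BJ)/def2-SVP in the gas phase for the nitro member, -46.4 kcal/mol, is lower than that for the formyl member, -39.2 kcal/mol. Read with the method that produced the geometries, the barrier in electronic energy above the separated molecules at B3LYP-D3(BJ)/def2-SVP in the gas phase for the formyl member, 11.8 kcal/mol, is higher than that for the nitro member, 9.1 kcal/mol.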